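In `CC(=O)[C:8]#[N+:7][O-:2].COC[C:3](C(F)F)=[O:1]>>COC[C@:3]1(C(F)F)[O:2][N:7]=[C:8](C(C)=O)[O:1]1`, two bonds have to be made, C8-O1 and O2-C3, and no bond has to be broken outright. As drawn, from left to right, this step is a 1,3-dipolar cycloaddition of a nitrile oxide to a carbonyl group. The nitrile oxide `CC(=O)[C:8]#[N+:7][O-:2]` contains the chain of C8, N7 and O2: C8 is joined to N7 by a triple bond, N7 carries a formal positive charge, and O2, singly bonded to N7, carries a formal negative charge. An acetyl group stands on C8. The second molecule, `COC[C:3](=[O:1])C(F)F`, is a ketone: its carbonyl carbon C3 is joined to O1 by a double bond and bears a methoxymethyl group and a difluoromethyl group. The product, `COC[C@:3]1(C(F)F)[O:2][N:7]=[C:8](C(C)=O)[O:1]1`, is one molecule with no formal charges, and its five-membered ring holds C8, N7 and O2 from the nitrile oxide and C3 and O1 from the ketone. On the product side, C8-N7 drops to a double bond and O1-C3 drops to a single bond. C3 carries four different substituents in the product and is drawn as one stereoisomer. Throughout this class two molecules become one; geometries, harmonic frequencies and energies are all computed at B3LYP-D3(BJ)/def2-SVP in the gas phase; the two reaction energies told here are taken between the separate, relaxed molecules of the two sides, as the product side's energy less the reactant side's. A correction of +3.2 kcal/mol leads from this step's reaction energy of -35.7 kcal/mol in electronic energy to -32.5 kcal/mol with zero-point energy. The correction is a change in zero-point energy, the energy that every vibration keeps even at absolute zero: where two molecules join, part of their translation and rotation turns into new vibrations, which add to the product side's zero-point energy. For the 22,029 computed steps of whatever class in which two molecules become one, the largest with 28 non-hydrogen atoms, the median correction is +4.5 kcal/mol, four in five from +3.4 kcal/mol to +5.6 kcal/mol; where no class is known, add 4.5 kcal/mol to the electronic reaction energy and keep a margin of 1.1 kcal/mol. That count is mostly of cycloadditions, though, and a whole class of any kind can lie outside its margin. For the 73 steps counted in this class alone the correction has a median of +3.8 kcal/mol and spans +3.1 kcal/mol to +4.8 kcal/mol in four cases of five; this step's own correction lies inside that range. To estimate the reaction energy with zero-point energy of a further step of this class, add 3.8 kcal/mol to its electronic reaction energy and allow 1.0 kcal/mol, that range's farthest reach from its median; both margins are on the correction between the two kinds of energy, neither on the level's own error. This step by the coarser rule: -31.2 kcal/mol, against -32.5 kcal/mol from the calculation, a gap of 1.3 kcal/mol, outside that rule's margin of 1.1 kcal/mol. Worked with the class's median, -35.7 kcal/mol plus 3.8 kcal/mol comes to -31.9 kcal/mol, 0.6 kcal/mol from the computed -32.5 kcal/mol, inside the class's margin of 1.0 kcal/mol; of the two the class's rule lands nearer. B3LYP-D3(BJ)/def2-SVP puts this step's electronic reaction energy too high: on the same geometries ωB97M-V/def2-TZVP gives -43.6 kcal/mol.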